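In the reaction `CC(C)(C)C[C:2][O:7]C.C[SiH3:6]>>CC(C)(C)C[C@@H:2]([O:7]C)[SiH2:6]C`, which bonds are new on the product side, which are gone, and what does each reacting atom carry on either side?

C2 carries two groups on the left: the methoxy group, through O7, and a methylene group that bears a tert-butyl group. C2 has no hydrogen and only these two neighbours, and the molecule is neutral. Si6, in methylsilane, carries a methyl group and three hydrogens, one of them H6. The step drawn here, read from left to right, is an insertion of a singlet carbene into the Si-H bond of a hydrosilane.

The left side consists of two separate molecules, the carbene and methylsilane, and the right side of a single molecule, `C[O:7][C@H:2](CC(C)(C)C)[SiH2:6]C`. Two bonds form, C2-Si6 and C2-H6. One bond breaks, Si6-H6, and H6 passes from Si6 to C2. On the product side C2 has four different neighbours: the former H6, Si6, O7 and the methylene carbon. It is drawn as a stereocentre with one configuration. Si6 now carries the methyl group, two hydrogens and C2.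

All energies are electronic energies in the gas phase; a reaction energy is the difference between the separate, relaxed molecules of the two sides; the geometries come from B3LYP-D3(BJ)/def2-SVP and stay the same at both levels. For this step the calculation gives a reaction energy of -70.8 kcal/mol at M06-2X/def2-TZVP and of -69.1 kcal/mol at ωB97M-V/def2-TZVP: a shift of +1.7 kcal/mol. In this class, with 39 steps counted, the shift has a median of +1.9 kcal/mol, eight of ten from +1.4 kcal/mol to +2.4 kcal/mol; among those counted, this step lies inside that span. As to a further step of the class, the reaction energy at ωB97M-V/def2-TZVP is estimated as the one at M06-2X/def2-TZVP plus 1.9 kcal/mol, allowing 0.5 kcal/mol (how far the span above reaches from its median); what the margin covers is the shift's spread among the counted steps, not the error of either level. Worked on this step, -70.8 kcal/mol plus 1.9 kcal/mol makes -68.9 kcal/mol; the value computed at ωB97M-V/def2-TZVP is -69.1 kcal/mol; 0.2 kcal/mol apart, inside the margin.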